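We begin with the drawing on the board: `C[S@:9](=O)c1ccoc1.Clc1ccc([C:7](=[O:5])[O:2][OH:1])cc1>>C[S@:9](=O)(c1ccoc1)=[O:1].Clc1ccc([C:7]([OH:5])=[O:2])cc1`. The forecaster pictured the sulfur lone pair on S9 attacking the terminal peroxide oxygen O1 along the axis of the weak oxygen-oxygen bond. As drawn, from left to right, this step is an oxidation of a sulfoxide to a sulfone by a peracid. Partner A is `C[S@:9](=O)c1ccoc1`, which bears S9, and partner B is `[O:5]=[C:7]([O:2][OH:1])c1ccc(Cl)cc1`, which bears O1, O2, O5, H1 and C7.

Let us follow that reasoning on toward a height. The forecaster reasoned that a sulfoxide would be a considerably weaker nucleophile than a sulfide because its sulfur would already carry an oxygen and its lone pair would lie lower in energy. The furyl ring should add further electron withdrawal, so S9 should be no strong donor. The para-chloro group on the peracid should make the leaving fragment slightly better and should lower the barrier a little. The forecaster expected a barrier clearly above that of a sulfide but short of prohibitive.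

Next, the geometry. The oxygen-oxygen bond should be stretched well beyond its normal length and should stay unbroken. The forecaster expected the proton shift from O1 to O5 to lag behind S9-O1 and O1-O2. O1-H1 should stay close to a normal hydroxyl distance and should be only mildly elongated toward O5. The forecaster judged the oxygen-oxygen bond to be part of the way to cleavage. It reasoned that S9-O1 would be partly formed in a quite exothermic step. It concluded that the transition state would be central.

Now we turn to the calculation. The path runs in one stage, and the saddle point carries a single imaginary frequency of 350i cm-1. Before we speak of heights, a word on the convention: unless something else is named, an energy here is an electronic energy at PBE0-D3(BJ)/def2-TZVP on geometries from B3LYP-D3(BJ)/def2-SVP in the gas phase, and a barrier is counted from the complex of the two partners. With the saddle point and the minima on both sides kept as optimised at B3LYP-D3(BJ)/def2-SVP, the barrier in electronic energy above the complex of the two partners in the gas phase comes to 15.9 kcal/mol at B3LYP-D3(BJ)/def2-SVP, 12.6 kcal/mol at B3LYP-D3(BJ)/def2-TZVP, 25.9 kcal/mol at M06-2X/def2-TZVP, 24.5 kcal/mol at ωB97X-D/def2-SVP and 15.0 kcal/mol at PBE0-D3(BJ)/def2-TZVP. The blind forecast of 17.0 kcal/mol for the barrier in electronic energy above the complex of the two partners at PBE0-D3(BJ)/def2-TZVP//B3LYP-D3(BJ)/def2-SVP in the gas phase lies 2.0 kcal/mol over the calculated value and counts as a hit.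

How is that climb shared between the two partners? The electronic distortion energy of partner A at B3LYP-D3(BJ)/def2-SVP in the gas phase, 1.7 kcal/mol, is smaller than that of partner B, 21.7 kcal/mol. Against this distortion stands an electronic interaction energy of -19.6 kcal/mol between the two distorted partners at the transition state at B3LYP-D3(BJ)/def2-SVP in the gas phase. For the step as a whole we write down a reaction energy in electronic energy between the minima at the two ends of the path at PBE0-D3(BJ)/def2-TZVP//B3LYP-D3(BJ)/def2-SVP in the gas phase that comes to -80.4 kcal/mol.

Back to the geometry, starting at the peroxide bond. The path begins with an O1-O2 distance of 1.43 Å at the reactant end of the path, and the saddle point shows an O1-O2 distance of 1.78 Å at the transition state. The forecast of 1.88 Å for O1-O2 is 0.10 Å longer than the calculated value and counts as a hit. For the proton we read an O1-H1 distance of 0.99 Å at the reactant end of the path, then an O1-H1 distance of 1.01 Å at the transition state. The forecast of 1.05 Å for O1-H1 is 0.04 Å longer than the calculated value and counts as a hit.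

The two bonds that form show an S9-O1 distance of 2.12 Å and an H1-O5 distance of 1.68 Å. The finished bonds have an S9-O1 distance of 1.48 Å at the product end of the path and an H1-O5 distance of 1.00 Å.

Next come the electrons: by bond order is meant the Wiberg bond order in the IAO basis, by charge the IAO charge, at B3LYP-D3(BJ)/def2-SVP. The bond order of O1-H1 at the transition state, 0.73, is larger than that of O1-O2, 0.53, and the bond order of H1-O5 at the transition state, 0.13, is smaller than that of S9-O1, 0.33. Charge has moved between the molecules: partner A has given up 0.40 e of charge at the transition state, and partner B has taken up 0.40 e of charge at the transition state.

What moves as we cross the saddle? O1-O2 makes up 53% of the stretching of the four forming and breaking bonds in the imaginary mode, and S9-O1 makes up 45% of the stretching of the four forming and breaking bonds in the imaginary mode. Does the proton move along? O1-H1 makes up 0% of the stretching of the four forming and breaking bonds in the imaginary mode, and along the path O1-H1 and H1-O5 change together.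

How far has each bond come? O1-O2 has covered 46% of the way to its product bond order at the transition state, and S9-O1 has covered 31% of the way to its product bond order. O1-H1 has covered 7% of the way to its product bond order, and H1-O5 has covered 7% of the way to its product bond order. The four forming and breaking bonds have made 23% of their change in bond order on average. On the look of the saddle point as a whole, the blind forecast that the transition state would be central does not hold: this is an early transition state. M06-2X/def2-TZVP puts the barriers of this class too high, and here B3LYP-D3(BJ)/def2-SVP happens to be the better guide: in the gas phase it gives this step an electronic barrier of 15.9 kcal/mol above the complex of the two partners.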